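Start with the drawing: `COC(=O)[N:2]=[N+:4]=[N-:8].COC[CH:5]=[C:9](C)C>>COC[C@H:5]1[N:2](C(=O)OC)[N:4]=[N:8][C:9]1(C)C`. N2 carries a methoxycarbonyl group, N4 sits in the middle of the three-nitrogen chain, and N8 stands at its free end. On the alkene, C5 bears one hydrogen and a methoxymethyl group, while C9 bears two methyl groups. As drawn, from left to right, this step is a 1,3-dipolar cycloaddition of an azide to an alkene. Partner A is `COC(=O)[N:2]=[N+:4]=[N-:8]`, which bears N2, N4 and N8, and partner B is `COC[CH:5]=[C:9](C)C`, which bears C5 and C9.

Two bonds form, N2-C5 and N8-C9, so a five-membered ring closes. N2-N4 drops to a single bond, and so does C5-C9. The two ends of the alkene carry different groups, and the two outer nitrogens differ as well. That leaves plenty to ask. Do the new bonds grow at one pace? How far has each come at the top of the path? Which partner gives electrons, and what does it cost to bend each molecule into shape?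

Take the path itself. The path has a single stage, and the saddle point on it has a single imaginary frequency of 361i cm-1. The optimised structure there has 2.20 Å for N2-C5 and 2.13 Å for N8-C9 at the transition state. Set against that, the path finishes with N2-C5 measuring 1.47 Å at the product end of the path and N8-C9 measuring 1.50 Å.

Lengths alone give no percentage for progress, so bond orders come in here. By bond order is meant the Wiberg bond order in the IAO basis, by charge the IAO charge, at B3LYP-D3(BJ)/def2-SVP. The bond order of N2-C5 at the transition state, 0.29, and that of N8-C9, 0.34, are about the same. Turning to progress, N2-C5 stands at 31% of its change in bond order at the transition state, and N8-C9 stands at 36% of its change in bond order. The two old bonds deserve a look too, and the saddle point has a bond order of 1.33 for N2-N4 and a bond order of 1.49 for C5-C9. On average the two forming bonds stand at 33% of their change in bond order, and this is an early transition state.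

Which way do the electrons go? Partner B has given up 0.14 e of charge at the transition state, and partner A has taken up 0.14 e of charge at the transition state.

Now for the energy bill. Energies are given in electronic energy at ωB97M-V/def2-TZVP//B3LYP-D3(BJ)/def2-SVP in the gas phase and a barrier is counted from the separated molecules, unless something else is named. Getting the azide partner into position takes 25.3 kcal/mol of electronic energy to distort partner A into its transition-state shape at B3LYP-D3(BJ)/def2-SVP in the gas phase. Next comes 9.6 kcal/mol of electronic energy to distort partner B into its transition-state shape at B3LYP-D3(BJ)/def2-SVP in the gas phase. Once bent, the two molecules meet with an electronic interaction energy of -23.9 kcal/mol between the two distorted partners at the transition state at B3LYP-D3(BJ)/def2-SVP in the gas phase.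

How high is the step, then? The climb comes out as a barrier of 19.2 kcal/mol in electronic energy above the separated molecules at ωB97M-V/def2-TZVP//B3LYP-D3(BJ)/def2-SVP in the gas phase. And where does the step end? The ring product lies at a reaction energy of -35.3 kcal/mol in electronic energy between the separate, relaxed molecules of the two sides at ωB97M-V/def2-TZVP//B3LYP-D3(BJ)/def2-SVP in the gas phase.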